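The bonds to make in `CS[c:2]1o[cH:4][cH:5][cH:3]1.c1ccc([N:7]=[O:1])cc1>>CS[C@:2]12O[C@H:4]([CH:5]=[CH:3]1)[N:7](c1ccccc1)[O:1]2` are C4-N7 and C2-O1. Look at what else the drawing demands of you. C5-C3 rises to a double bond. C4-C5 drops to a single bond, C3-C2 drops to a single bond, and N7-O1 drops to a single bond. C2 carries the methylthio group, N7 carries the phenyl group, and the ring oxygen bridges C2 and C4 in the product. The step drawn here, read from left to right, is a hetero-Diels-Alder reaction of a diene with a heterodienophile. In the calculation the transition state is endo, with phenyl as the reference group, and the reacting atoms form a ring of six atoms.

Now, how high is the climb to that saddle point? In which kind of energy do you quote it, and from which starting point do you count it? Let us fix the convention: the level is ωB97M-V/def2-TZVP//B3LYP-D3(BJ)/def2-SVP in the gas phase, the energies are given in electronic energy and a barrier is counted from the separated molecules, unless something else is named. Start the ladder with the bare electronic energy, and the calculation gives a 13.2 kcal/mol barrier above the separated molecules, in electronic energy at ωB97M-V/def2-TZVP//B3LYP-D3(BJ)/def2-SVP in the gas phase. Next on the ladder comes a 14.8 kcal/mol barrier above the separated molecules, in electronic energy with zero-point energy at ωB97M-V/def2-TZVP//B3LYP-D3(BJ)/def2-SVP in the gas phase. The rung above it holds a 13.9 kcal/mol barrier above the separated molecules, in enthalpy at ωB97M-V/def2-TZVP//B3LYP-D3(BJ)/def2-SVP in the gas phase. And what do you quote for free energy? The same saddle point carries a 29.1 kcal/mol barrier above the separated molecules, in free energy (harmonic, 1 atm) at ωB97M-V/def2-TZVP//B3LYP-D3(BJ)/def2-SVP in the gas phase.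

There is one further way to treat the soft vibrations. The treatment of low modes after Grimme gives each vibration an entropy between that of a harmonic oscillator and that of a free rotor, nearer the rotor the softer the vibration, while zero-point energy and enthalpy stay harmonic. With that treatment you get a 29.5 kcal/mol barrier above the separated molecules, in free energy (low modes after Grimme, 1 atm) at ωB97M-V/def2-TZVP//B3LYP-D3(BJ)/def2-SVP in the gas phase. What does the standard state do? Take the other standard state, and the harmonic count reads as a 27.2 kcal/mol barrier above the separated molecules, in free energy (harmonic, 1 M) at ωB97M-V/def2-TZVP//B3LYP-D3(BJ)/def2-SVP in the gas phase. The Grimme count becomes a 27.6 kcal/mol barrier above the separated molecules, in free energy (low modes after Grimme, 1 M) at ωB97M-V/def2-TZVP//B3LYP-D3(BJ)/def2-SVP in the gas phase.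

From where have you been counting? Up to here every count began at the separated molecules. The second zero is the complex of the two partners, and there you find a 17.6 kcal/mol barrier above the complex of the two partners, in electronic energy at ωB97M-V/def2-TZVP//B3LYP-D3(BJ)/def2-SVP in the gas phase. From that same zero the Grimme count comes to a 20.3 kcal/mol barrier above the complex of the two partners, in free energy (low modes after Grimme, 1 atm) at ωB97M-V/def2-TZVP//B3LYP-D3(BJ)/def2-SVP in the gas phase. How far apart do the two zeros lie? Counted from the complex of the two partners the barrier in electronic energy at B3LYP-D3(BJ)/def2-SVP in the gas phase is 7.8 kcal/mol higher than counted from the separated molecules. Keep basis-set superposition in mind: with a double-zeta basis, partners that sit close use each other's basis functions, so the complex and the saddle point both come out a few kcal/mol too low relative to the separated molecules.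

Where does the step lead? The calculation shows a reaction energy of 5.2 kcal/mol between the minima at the two ends of the path, in electronic energy at B3LYP-D3(BJ)/def2-SVP in the gas phase. The step has a reaction energy of -2.0 kcal/mol between the minima at the two ends of the path, in electronic energy at ωB97M-V/def2-TZVP//B3LYP-D3(BJ)/def2-SVP in the gas phase.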